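`[H]/N=C(/S)N1CCC(c2cc(C)c[c:1]([Br:3])c2)=N1.[Cu:2]<-1(<-[n]2ccc(C(C)(C)C)cc2-c2[n]1ccc(C(C)(C)C)c2)[N:4]1C(CCC1)=O`

Begin at the metal, with the groups that sit next to copper Cu2 in this step: `[H]/N=C(/S)N1CCC(c2cc(C)c[c:1]([Br:3])c2)=N1.[Cu:2]<-1(<-[n]2ccc(C(C)(C)C)cc2-c2[n]1ccc(C(C)(C)C)c2)[N:4]1C(CCC1)=O>>[Cu:2]<-1([N:4]2C(=O)CCC2)(<-[n]2c(cc(C(C)(C)C)cc2)-c2[n]1ccc(c2)C(C)(C)C)([c:1]1cc(C)cc(C2CCN(N=2)/C(=N\[H])S)c1)[Br:3]`. In the starting complex Cu2 carries di-tert-butylbipyridine and a deprotonated pyrrolidinone. The origin of both geometries and energies is OrbMol v2 (a neural network potential). Look again at the drawing and you find each pyridine ring of the bipyridine holding Cu2 through its ring nitrogen, with a tert-butyl group on each ring. Those two nitrogens and Cu2 belong to a five-membered chelate ring. The other group on the metal is held through N4, the ring nitrogen of a five-membered lactam, and N4 is bonded to the carbonyl carbon of that ring. The second partner is an aryl bromide. Its benzene ring holds Br3 on C1, and the same ring carries a methyl group and a pyrazoline ring with an isothiourea group at its end.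

Which atoms move? as drawn, Cu2-C1 and Cu2-Br3 form, and C1-Br3 breaks. What kind of step do you have here? What happens here is an oxidative addition of an aryl halide to a neutral copper complex. The drawing leaves some matters open, and you can put them as questions. Do the two molecules begin apart or as a pair? The two molecules make up a single complex at the start. Does the bromide already touch the metal? The aryl halide is not yet bound to Cu2 at the start, and its approach is part of the climb. Which spin state does the complex take? All three points were calculated with paired spins, as a singlet.

Now follow the shape along the step, taking the aryl carbon and its bromine first. At the top of the barrier C1-Br3 is 2.29 Å; it is 1.90 Å in the starting form and 2.91 Å in the final form. Then turn to the atoms that arrive on Cu2. Cu2-C1 runs from 2.01 Å at the top of the barrier to 1.90 Å in the final form. At the top of the barrier Cu2-Br3 is 2.33 Å, in the final form 2.30 Å. The lactam nitrogen stays on the metal from start to end. Cu2-N4 is 1.98 Å at the top of the barrier and 1.90 Å in the final form. What do the angles at the metal do? The angle C1-Cu2-Br3 is 63° at the top of the barrier and 87° in the final form. The angle N4-Cu2-C1 runs from 102° at the top of the barrier to 87° in the final form.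

Now for the energies. OrbMol v2 was fitted to ωB97M-V/def2-TZVPD, and a small network taught at this level on similar steps corrected the electronic energies. The electronic energies hold no zero-point energy. The measure is gas-phase electronic energy, from the starting minimum. The climb gives you a 42.2 kcal/mol barrier. The barrier counts from a single arrangement and conformer of the partners, and a lower one is not ruled out. The end lies 38.7 kcal/mol above the start. From that end point you face a barrier of 3.5 kcal/mol for the way back. One nitrogen of the chelating ligand is held only loosely by copper once this step has ended.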